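We begin with the bonds that form and break: `[Ru:4]<-1(<-[CH:2](=[CH2:3]1)CC[C@]1(C(=O)Nc2c([C@H]1OC)cccc2)CCC=C)([Cl])(<-[P](C1CCCCC1)(C1CCCCC1)C1CCCCC1)([Cl])=[CH:1]C>>[Ru:4]1([Cl])(<-[P](C2CCCCC2)(C2CCCCC2)C2CCCCC2)([C@@H:1](C)[CH2:3][C@@H:2]1CC[C@@]1([C@@H](c2c(NC1=O)cccc2)OC)CCC=C)[Cl]` In the drawing C1-C3 forms; the side-on hold of the alkene gives way to a bond from C2 to Ru4. What happens here is a cycloaddition of a bound alkene to a ruthenium-carbon double bond. At the start Ru4 holds tricyclohexylphosphine and two chloride ligands. C1 carries a methyl group, and C2 carries a chain leading to a lactam ring fused to a benzene ring. At the end, Ru4, C1, C3 and C2 make up one ring.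

We take our numbers from a single source. Both geometries and energies were obtained with a neural network potential, OrbMol v2. All three points were computed with paired spins, as a singlet. OrbMol v2 aims to copy ωB97M-V/def2-TZVPD, and a small network trained at that level on like steps corrected geometries and energies alike.

The forecast came first, from someone who had the structures, the kind of step and a remark on the starting form, and no number. The forecaster read an older-style ruthenium centre, with one strongly donating phosphine giving only moderate support to the ruthenacycle, and pictured a compact, almost concerted closure in which C1 swung toward the terminal, unhindered C3 while C2 settled into a true single bond to Ru4. That partner suggested a low intrinsic barrier, lifted a little by the methyl on C1 and the large chain on C2, which rubbed against the cyclohexyl rings and chlorides, and by the need for a firmly held alkene to rotate into line with the carbene. On the energy of the step, the forecaster weighed a carbon-carbon sigma bond gained against a metal-carbon pi bond and the alkene pi bond lost, with ring strain added. With only a phosphine donor and two substituents alpha to the metal, the ring seemed likely to lie a little uphill of the alkene complex. A step so evenly balanced pointed to a saddle point about mid-way along the forming bond.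

Now we turn to the calculation. Numbers mean gas-phase electronic energy, counted from the starting minimum. We find a saddle point 4.4 kcal/mol above the start. The barrier is that of a single initial conformer. The forecast of 9.0 kcal/mol for the barrier turned out 4.6 kcal/mol too high. The second minimum sits 2.2 kcal/mol below the first. The guess of 2.0 kcal/mol for end minus start was 4.2 kcal/mol too high. Zero-point energy is left out of the electronic energies.

We read the forming bond next. At the top C1-C3 is 2.14 Å, at the finish 1.57 Å. For C1-C3 at the transition state the forecast came to 2.15 Å, 0.01 Å too long. Then we follow the other atoms of the ring. At the top Ru4-C2 is 2.16 Å, at the finish 1.93 Å. At the top C2-C3 measures 1.40 Å; it is 1.36 Å at the outset and 1.59 Å at the finish. Ru4-C1 moves from 1.82 Å through 1.84 Å at the top to 1.98 Å. The angle C1-Ru4-C2 moves from 108° at the outset to 98° at the top and to 89° at the finish. At the top Ru4-C3 is 2.29 Å, at the finish 2.20 Å. At the end C3 is within reach of Ru4, a contact that is not drawn.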